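`C[CH:3]=[CH2:2].[H]/N=[C:8](\N)[N:1](C)C`

For a step like this one, how far is the barrier corrected between one kind of energy and another, and what margin do I keep on a further step?

The ring in which the bonds change has four atoms at the saddle point, C8, C2, C3 and N1, and it belongs to this reaction: `C[CH:3]=[CH2:2].[H]/N=[C:8](\N)[N:1](C)C>>[H]/N=[C:8](\N)[CH2:2][CH:3](C)[N:1](C)C`. A carbon-carbon bond forms, a carbon-nitrogen bond forms, a carbon-nitrogen bond breaks and a carbon-carbon double bond becomes a single bond: this pattern the step shares with the other members of its class, steps that start from two molecules, all from a public data set, all recomputed at one level. For the class it counts which bonds change and which of them share an atom, nothing else in the molecules; no member has more than 10 non-hydrogen atoms.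

Take the two molecules in turn. One is propene, a chain of three carbons: C2 is its methylene end, C3 is the inner alkene carbon, bearing one hydrogen and a methyl group, and the double bond joins these two atoms. The other is a dimethylguanidine. Its central carbon, C8, bears three nitrogens: an imino nitrogen with one hydrogen, doubly bonded to C8; an amino group; and N1, which carries two methyl groups and is singly bonded to C8.

C8-C2 forms, joining the central carbon to the methylene end of propene. N1-C3 forms, joining the dimethylamino nitrogen to the inner alkene carbon. N1-C8 breaks. C3-C2 drops to a single bond. The two molecules have become one: in the product, C8 bears C2 in place of N1, beside its imino and amino groups, and C3 bears N1 beside its methyl group and one hydrogen.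

One level throughout, B3LYP-D3(BJ)/def2-SVP, geometries and harmonic frequencies included; 298.15 K, ideal gases at 1 atm each; in this class two molecules meet at the saddle point; each barrier is taken from the separated molecules. To reach a free energy of activation the electronic barrier is corrected for zero-point energy, for thermal enthalpy and, through minus the temperature times its change, for entropy. This step has an electronic barrier of 57.4 kcal/mol; in free energy it stands at 72.0 kcal/mol: a correction of +14.6 kcal/mol. At the saddle point the two partners travel and tumble as one body; the free motion that is lost shows in the entropy term, +14.8 kcal/mol by itself. 210 steps counted for the class: a median correction of +14.1 kcal/mol, four in five between +12.6 kcal/mol and +15.5 kcal/mol; this step's correction lies inside that range. An estimate for a further step of the class: its electronic barrier and 14.1 kcal/mol on top, give or take 1.5 kcal/mol; at least four counted steps in five bear that out. On this step the rule predicts 71.5 kcal/mol, the calculation finds 72.0 kcal/mol, 0.5 kcal/mol away, inside the margin.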